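Question: for the step `CC(C)(C)[C@@:4]1(C)[CH:1]=[CH:7][CH2:9][S:2]1(=O)=O>>CC(C)(C)/[C:4](C)=[CH:1]/[CH:7]=[CH2:9].O=[S:2]=O`, how high is the barrier at each of several levels of theory on one set of optimised structures, and how far does each of those barriers stand from the one at the level that gave the structures?

Two bonds break, C4-S2 and C9-S2, and both belong to the sulfur atom S2. The five-membered ring of the reactant consists of C4, C1, C7, C9 and S2, with a methyl and a tert-butyl group on C4 and two oxygens on S2. Along the carbon chain, C4-C1 rises to a double bond, C7-C9 rises to a double bond and C1-C7 drops to a single bond. Sulfur dioxide leaves as a molecule of its own. The step drawn here, read from left to right, is a cheletropic loss of sulfur dioxide from a 3-sulfolene to a diene.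

The saddle point and the minima on both sides were optimised at B3LYP-D3(BJ)/def2-SVP, and every other level here is a single point on those structures. What barrier does each level give, what reaction energy, and how far does each barrier stand from the one at the optimising level? Barriers are counted from the reactant at its lowest located minimum; unless something else is named they are given in electronic energy, in the gas phase, at B3LYP-D3(BJ)/def2-SVP.

The starting value for this step is a 19.7 kcal/mol barrier in electronic energy above the reactant at its lowest located minimum at B3LYP-D3(BJ)/def2-SVP in the gas phase. The first single point gives an 18.3 kcal/mol barrier in electronic energy above the reactant at its lowest located minimum at B3LYP/def2-SVP//B3LYP-D3(BJ)/def2-SVP in the gas phase. Next comes a 27.3 kcal/mol barrier in electronic energy above the reactant at its lowest located minimum at PBE0-D3(BJ)/def2-SVP//B3LYP-D3(BJ)/def2-SVP in the gas phase. Its partner in the other basis set gives a 30.8 kcal/mol barrier in electronic energy above the reactant at its lowest located minimum at PBE0-D3(BJ)/def2-TZVP//B3LYP-D3(BJ)/def2-SVP in the gas phase. The calculation then arrives at a 30.9 kcal/mol barrier in electronic energy above the reactant at its lowest located minimum at M06-2X/def2-TZVP//B3LYP-D3(BJ)/def2-SVP in the gas phase. The last single point yields a 28.5 kcal/mol barrier in electronic energy above the reactant at its lowest located minimum at ωB97X-D/6-311+G(d,p)//B3LYP-D3(BJ)/def2-SVP in the gas phase.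

Now the two sides of the step, in the same order of levels. The optimising level has a reaction energy of 9.7 kcal/mol in electronic energy between the separate, relaxed molecules of the two sides at B3LYP-D3(BJ)/def2-SVP in the gas phase. The first single point gives a reaction energy of -2.2 kcal/mol in electronic energy between the separate, relaxed molecules of the two sides at B3LYP/def2-SVP//B3LYP-D3(BJ)/def2-SVP in the gas phase. Next comes a reaction energy of 20.2 kcal/mol in electronic energy between the separate, relaxed molecules of the two sides at PBE0-D3(BJ)/def2-SVP//B3LYP-D3(BJ)/def2-SVP in the gas phase. Its partner in the other basis set gives a reaction energy of 21.3 kcal/mol in electronic energy between the separate, relaxed molecules of the two sides at PBE0-D3(BJ)/def2-TZVP//B3LYP-D3(BJ)/def2-SVP in the gas phase. Then stands a reaction energy of 15.3 kcal/mol in electronic energy between the separate, relaxed molecules of the two sides at M06-2X/def2-TZVP//B3LYP-D3(BJ)/def2-SVP in the gas phase. The last single point yields a reaction energy of 11.0 kcal/mol in electronic energy between the separate, relaxed molecules of the two sides at ωB97X-D/6-311+G(d,p)//B3LYP-D3(BJ)/def2-SVP in the gas phase.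

How far does each barrier stand from the one at the optimising level? Taking the single points in the same order, in electronic energy in the gas phase, the change from B3LYP-D3(BJ)/def2-SVP to B3LYP/def2-SVP//B3LYP-D3(BJ)/def2-SVP lowers the barrier, counted from the reactant at its lowest located minimum, by 1.4 kcal/mol. For the next one, in electronic energy in the gas phase, the change from B3LYP-D3(BJ)/def2-SVP to PBE0-D3(BJ)/def2-SVP//B3LYP-D3(BJ)/def2-SVP raises the barrier, counted from the reactant at its lowest located minimum, by 7.6 kcal/mol. For its partner in the other basis set, in electronic energy in the gas phase, the change from B3LYP-D3(BJ)/def2-SVP to PBE0-D3(BJ)/def2-TZVP//B3LYP-D3(BJ)/def2-SVP raises the barrier, counted from the reactant at its lowest located minimum, by 11.1 kcal/mol. For the single point after that, in electronic energy in the gas phase, the change from B3LYP-D3(BJ)/def2-SVP to M06-2X/def2-TZVP//B3LYP-D3(BJ)/def2-SVP raises the barrier, counted from the reactant at its lowest located minimum, by 11.2 kcal/mol. Finally, in electronic energy in the gas phase, the change from B3LYP-D3(BJ)/def2-SVP to ωB97X-D/6-311+G(d,p)//B3LYP-D3(BJ)/def2-SVP raises the barrier, counted from the reactant at its lowest located minimum, by 8.9 kcal/mol.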